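`c1cc([C@@H:2]([O:8][CH:9]=[CH2:6])[CH:4]=[CH2:3])ccn1`

A pyridine ring sits directly on C2 of `c1cc([C@@H:2]([O:8][CH:9]=[CH2:6])[CH:4]=[CH2:3])ccn1`, joined through the ring carbon opposite the ring nitrogen. C2 is stereogenic: besides the pyridine ring it carries one hydrogen, the ether oxygen O8 and a vinyl group made up of C4 and C3. C4 bears one hydrogen, and C3 is a methylene end with two. On the other side of O8 stands a second vinyl group: C9 is bonded to the oxygen and bears one hydrogen, and C6 is again a methylene end. The six atoms C3, C4, C2, O8, C9 and C6 thus make up an open chain, and the pyridine ring is the one substituent on it.

In the reaction the two methylene ends join: C6-C3 forms, and O8-C2 breaks in the same step. The six reacting atoms form a ring at the transition state, which has the shape of a boat. C9-O8 rises to a double bond, and C2-C4 rises to a double bond. C6-C9 drops to a single bond, and C4-C3 drops to a single bond.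

The product `c1cc(/[CH:2]=[CH:4]/[CH2:3][CH2:6][CH:9]=[O:8])ccn1` is an open-chain aldehyde. O8 is now the carbonyl oxygen, and C9, still bearing its hydrogen, is the aldehyde carbon at one end of the chain. C6 and C3 are two adjacent methylene groups in the interior of the chain. C4 and C2 are the alkene carbons, each with one hydrogen. The pyridine ring stays on C2, attached through the same ring carbon, at the other end of the chain. C2 has lost its stereogenic character, and the pyridine ring and the carbon chain stand trans across the alkene as drawn.

For this reaction's class there is a card, counted over 42 reactions that we computed ourselves; as drawn, each is a Claisen-type [3,3]-sigmatropic rearrangement of an allyl vinyl or allyl aryl ether, sulfide or amine, and each has a path that joins its two ends; all of them are computed here along the path that passes through a boat-shaped saddle point and forms the new stereogenic double bond in the (E) form, and start from a 4-substituted allyl vinyl ether. A barrier counts from the minimum at the reactant end of the path; all energies are electronic, at ωB97M-V/def2-TZVP//B3LYP-D3(BJ)/def2-SVP in the gas phase. On the card the middle eight tenths of the barriers run from 32.3 kcal/mol to 36.5 kcal/mol, around a median of 34.6 kcal/mol. Tried on its own members, each left out in turn, the median of the others misses the calculated barrier by 1.3 kcal/mol on the mean; 76% of these estimates lie within two kcal/mol. The card's estimate for this reaction, made without it, comes to 34.6 kcal/mol. Calculated, the barrier is 35.0 kcal/mol. This barrier lies inside the span in which eight of ten of the card's barriers lie. The estimate came out 0.4 kcal/mol too low, a miss smaller than the card's mean error of 1.3 kcal/mol. At the saddle point, for C6-C3 the card's middle eight tenths run from 2.45 Å to 2.62 Å, the card's estimate is 2.55 Å, the calculated length 2.60 Å; for O8-C2 the card's middle eight tenths run from 2.00 Å to 2.08 Å, the card's estimate is 2.02 Å, the calculated length 2.01 Å. Judged by how far the bond changes have come, the transition state is central.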